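Question: which bonds have to be made and broken in `Clc1ccc([C:8]#[N+:7][S-:2])cc1.c1coc([CH:5]=[CH2:1])n1>>Clc1ccc([C:8]2=[N:7][S:2][CH2:1][C@@H:5]2c2ncco2)cc1`, and what does the calculation give for the barrier of this step, beside other steps of its class?

As drawn, from left to right, this step is a 1,3-dipolar cycloaddition of a nitrile sulfide to an alkene.

Two bonds have to form: C8-C5 and S2-C1. None breaks. C8-N7 drops from a triple to a double bond, and C5-C1 drops to a single bond.

In `Clc1ccc([C:8]#[N+:7][S-:2])cc1` the chain runs C8, N7, S2. C8 is triply bonded to N7, N7 carries the formal positive charge, and S2, bonded to N7 alone, carries the formal negative charge. C8 bears one substituent, a phenyl ring with a chlorine atom para to C8. C8 and S2 are the two ends of this three-atom unit, and they take up the new bonds; N7, in the middle, takes up none.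

In `c1coc([CH:5]=[CH2:1])n1` a vinyl group stands on an oxazole ring. C1 is the methylene end, with two hydrogens and no substituent. C5 bears one hydrogen and the oxazole ring, attached through the ring carbon that lies between the ring oxygen and the ring nitrogen. The new bonds join C8 to C5, the carbon with the oxazole, and S2 to C1, the methylene end.

The product `Clc1ccc([C:8]2=[N:7][S:2][CH2:1][C@@H:5]2c2ncco2)cc1` is neutral and has a new five-membered ring of C8, N7, S2, C1 and C5. C8 now bears the chlorinated phenyl ring and C5. C5 is a stereocentre, drawn as one configuration, with its hydrogen and the oxazole ring, and C1 is a ring methylene between S2 and C5.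

Gas phase, electronic energies, barriers from the separated molecules; the geometries come from B3LYP-D3(BJ)/def2-SVP.

-2.2 kcal/mol: by so much this step's barrier moves from M06-2X/def2-TZVP, 8.5 kcal/mol, to ωB97M-V/def2-TZVP, 6.3 kcal/mol.

Its class, 453 steps computed alike, has a median of -1.4 kcal/mol for that change, with eight of ten from -2.0 kcal/mol to -0.9 kcal/mol: this step lies under the lower end of that span.

The barrier at M06-2X/def2-TZVP with the class's median added came within 0.6 kcal/mol of the barrier at ωB97M-V/def2-TZVP in eight of ten or more of these steps: allow for as much on a next step of the class.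

On this step itself 8.5 kcal/mol with the median added gives 7.1 kcal/mol, 0.8 kcal/mol from the 6.3 kcal/mol at ωB97M-V/def2-TZVP: outside that allowance.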